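A: The forecaster thought the ring only moderately activated when the structures came up.

B: Which structures?

A: These: `c1(=O)n(ccc2c1[c:7]([Cl:9])cc(-c1ccc(OC)cc1)c2)CCC.c1cccc[c:2]1[O-:8]>>c1cc(-c2cc3c([c:7](c2)[O:8][c:2]2ccccc2)c(n(CCC)cc3)=O)ccc1OC.[Cl-:9]`. C7-O8 forms and C7-Cl9 breaks.

B: The change drawn is an attack of an anionic nucleophile on a halogen-bearing aromatic carbon. What was that first judgement built on?

A: The forecaster reasoned that the lactam carbonyl ortho to the chlorine could take up some of the negative charge. It judged that carbonyl a weakened acceptor because the ring nitrogen would donate into it. It also thought that no nitro group or similar strong group would be there to help. The para-methoxyphenyl group was expected to contribute little from its place meta to C7.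

B: And the attacking partner?

A: The forecaster thought phenoxide a fairly weak nucleophile with delocalised charge. It reasoned that ion-dipole contacts would stabilise the two partners, and that the oxygen would have to overcome that stabilisation. Some repulsion would be expected near the carbonyl too.

B: Did anything count on the other side?

A: The forecaster argued that the large polarisable substrate would disperse charge well, and that the departure of chloride would be helped. From these points the forecaster inferred one figure for the barrier.

B: What shape of transition state did it have in mind?

A: The forecaster pictured a single transition state close to an addition-like structure. It expected C7-Cl9 to be stretched there. It expected C7-O8 to be advanced but long, since the charge should sit largely in the ring.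

B: Now the calculation. What is the barrier?

A: The energies and geometries stem from a neural network potential named OrbMol v2. Energies are gas-phase electronic energy, counted from the partners' complex. This step has a barrier of 22.4 kcal/mol. The blind guess of 25.0 kcal/mol for the barrier turned out 2.6 kcal/mol too high. The start is one located arrangement of the partners, in one conformer, which need not be the lowest.

B: What is the energy of the overall change?

A: This step carries a reaction energy of -13.2 kcal/mol from start to end of the path, where the products remain together as one complex.

B: How do the two partners look at the transition state?

A: GFN2-xTB gave both the charges and the Wiberg bond orders. The phenoxide has given up electron density at the saddle point, and the substrate has taken up electron density at the transition state. The reacting atoms show C7-O8 with a bond order of 0.46 at the saddle point, C7-Cl9 with a bond order of 0.92 and C2-O8 with a bond order of 1.20.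

B: How long is C7-O8?

A: The calculation places C7-O8 at 1.37 Å at the product end of the path and C7-O8 at 1.81 Å in the transition state. The guess of 1.85 Å for C7-O8 came out 0.04 Å too long.

B: And C7-Cl9?

A: The optimised structures have a C7-Cl9 length of 1.74 Å at the reactant end of the path and C7-Cl9 at 1.78 Å in the transition state. The guess of 2.10 Å for C7-Cl9 turned out 0.32 Å too long. The potential was fitted to ωB97M-V in def2-TZVPD. The energy of the saddle point was lowered by three tenths of a kcal/mol, to agree with DFT on steps of this kind.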